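Which bonds have to be made and broken in `C[C:8]1=[CH:1][CH:4]=[CH:6]C1.C[CH:3]=[O:7]>>C[C@@:8]12C[C@@H:6]([CH:4]=[CH:1]1)[O:7][C@@H:3]2C`?

The step drawn here, read from left to right, is a hetero-Diels-Alder reaction of a diene with a heterodienophile.

Two bonds form: C8-C3 joins carbon to carbon, and C6-O7 joins carbon to oxygen. No atom pair loses its bond altogether. C8-C1 drops to a single bond, C4-C6 drops to a single bond, C3-O7 drops to a single bond, and C1-C4 rises to a double bond.

Which molecules carry these atoms? On the left stands `C[C:8]1=[CH:1][CH:4]=[CH:6]C1`, a methylcyclopentadiene: a five-membered carbon ring whose double bonds lie between C8 and C1 and between C4 and C6. Its partner `C[CH:3]=[O:7]` is acetaldehyde, with its carbon-oxygen double bond between C3 and O7. On the right stands one molecule, `C[C@H:3]1[O:7][C@@H:6]2[CH:4]=[CH:1][C@@:8]1(C)C2`, a bicyclic ether. Its new six-membered ring runs through C8, C1, C4, C6, O7 and C3, and the former ring methylene of the diene spans it.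

What sits at the reacting atoms? C8 carries a methyl group. C3 carries a methyl group and a hydrogen. C1, C4 and C6 carry one hydrogen each.

Throughout this class two molecules become one; both reaction energies are differences between the separate, relaxed molecules of the two sides, product side less reactant side; a single level serves throughout, B3LYP-D3(BJ)/def2-SVP in the gas phase, for geometries and harmonic frequencies too. This step's reaction energy is -7.5 kcal/mol in electronic energy and -2.1 kcal/mol with zero-point energy: a correction of +5.4 kcal/mol. Every vibration keeps some energy even at absolute zero, its zero-point energy; one molecule made from two has more vibrations than the two had together. Across all classes, over 22,029 computed steps in which two molecules become one (none larger than 28 non-hydrogen atoms), the median of the corrections is +4.5 kcal/mol and four in five fall between +3.4 kcal/mol and +5.6 kcal/mol; so a step of no known class is estimated by its electronic reaction energy plus 4.5 kcal/mol, with 1.1 kcal/mol as the margin. That count is mostly of cycloadditions, though, and a whole class of any kind can lie outside its margin. +5.0 kcal/mol is the median correction of 648 counted steps of this one class; four in five of them lie from +3.4 kcal/mol to +5.7 kcal/mol; the step told here stands inside that range. The class's rule gives a further step's reaction energy with zero-point energy as its electronic reaction energy plus 5.0 kcal/mol, give or take 1.6 kcal/mol (how far that range reaches from its median); both margins are on the correction between the two kinds of energy, neither on the level's own error. Worked on this step, the rule by the count of molecules gives -3.0 kcal/mol; computed: -2.1 kcal/mol; 0.9 kcal/mol apart, inside the count's margin of 1.1 kcal/mol. By the class's median, -7.5 kcal/mol plus 5.0 kcal/mol, the estimate for this step is -2.5 kcal/mol: a gap of 0.4 kcal/mol to the computed -2.1 kcal/mol, inside the class's margin of 1.6 kcal/mol; here the class's rule comes nearer.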